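The question: in the step `[n:7]1[n:10][c:6](C)[n:1][n:4][c:9]1-c1ccc(cc1)C(Nc1noc(C2=CCCN(C)C2)n1)=O.C1C[C@@H]2[CH:3]=[CH:11][C@H]1C2>>c1c(C(Nc2nc(C3CN(CCC=3)C)on2)=O)ccc(c1)[C@:9]12[N:7]=[N:10][C@@:6]([C@@H:11]3[C@H:3]2[C@@H]2C[C@H]3CC2)([N:1]=[N:4]1)C`, which bonds change, and what is the barrier?

In the substrate, the partner with a ring of four nitrogens and two carbons, C9 carries a benzene ring, whose opposite carbon bears the amide group, and C6 carries a methyl group. N7 and N4 flank C9, and N10 and N1 flank C6. Beyond the amide group lie a five-membered ring and then a six-membered ring that holds a methylated nitrogen. In the norbornene, the other partner, C3 and C11 are the doubly bonded carbons, each with one hydrogen and each next to a bridgehead carbon of the bicycle. The reacting carbons of the substrate differ in what they carry, while C3 and C11 each carry a hydrogen.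

The drawing shows a cycloaddition of an alkene to a tetrazine, as far as the bicycle that still holds nitrogen.

C9-C3 forms and C6-C11 forms. C3-C11 turns into a single bond. In the product, N7-C9, C9-N4, C6-N10 and C6-N1 are single bonds, and N10-N7 and N4-N1 are double bonds. Behind geometries and energies stands OrbMol v2, which is a neural network potential. The potential was built to copy ωB97M-V/def2-TZVPD. A small network trained on related steps at the potential's target DFT level corrected geometries and energies alike.

Do the two new bonds differ at the saddle point, and which is the shorter? C6-C11 in the transition structure, 2.15 Å, is shorter than C9-C3, 2.20 Å. The new bonds themselves come out as C9-C3 at 1.56 Å in the path's last minimum and C6-C11 at 1.55 Å at the path's end.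

Here bond orders (Wiberg) and charges come from GFN2-xTB. How far has each bond changed at the transition state? The new bonds appear with C9-C3 with a bond order of 0.26 in the transition structure and C6-C11 with a bond order of 0.29. The norbornene's carbon-carbon bond has C3-C11 with a bond order of 1.52. Around C9, the ring shows N7-C9 with a bond order of 1.26 and C9-N4 with a bond order of 1.22. Around C6, it shows C6-N10 with a bond order of 1.25 and C6-N1 with a bond order of 1.22. Between the nitrogens stand N10-N7 with a bond order of 1.51 and N4-N1 with a bond order of 1.55.

Which partner gives electrons? In the calculation, the norbornene has given up electron density at the saddle point, and the substrate has taken up electron density at the transition state.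

What remains is the energy. For these numbers, the measure is gas-phase electronic energy, from the partners' complex. The computation gives a barrier that comes to 14.8 kcal/mol for this step. Forming the bicycle that holds nitrogen comes with a reaction energy of -22.3 kcal/mol between the two end minima. One arrangement and conformer of the partners was followed, and a lower one may exist.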